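What has to be made and broken in `O=C1CC[N+:3](=[CH2:7])[N-:6]1.C/[N:8]=[CH:5]/CC(F)F>>C[N:8]1[CH2:7][N:3]2CCC(=O)[N:6]2[C@H:5]1CC(F)F`? Two bonds form, C7-N8 and N6-C5. C7-N3 drops to a single bond, and N8-C5 drops to a single bond. As drawn, from left to right, this step is a 1,3-dipolar cycloaddition of an azomethine imine to an imine. In `[CH2:7]=[N+:3]1CCC(=O)[N-:6]1` the formal charges stand on N3, positive, and on N6, negative. In `C/[N:8]=[CH:5]/CC(F)F` N8 carries a methyl group and C5 carries a difluoroethyl group. The transition state between these ends has the exo shape.

How high is the pass? A sceptic stops at that word, high, and asks what has to be known before anyone quotes a figure. Which kind of energy is meant? From which zero is it counted? Which level of theory stands behind it? The convention comes here: unless something else is named, an energy here is an electronic energy at ωB97M-V/def2-TZVP on geometries from B3LYP-D3(BJ)/def2-SVP in the gas phase and a barrier is counted from the separated molecules. The bare figure for this saddle point is then an 11.2 kcal/mol barrier at ωB97M-V/def2-TZVP//B3LYP-D3(BJ)/def2-SVP in the gas phase, in electronic energy, above the separated molecules.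

Is that the height a reacting pair has to meet? The vibrations have yet to enter. Next comes a 13.4 kcal/mol barrier at ωB97M-V/def2-TZVP//B3LYP-D3(BJ)/def2-SVP in the gas phase, in electronic energy with zero-point energy, above the separated molecules. Thermal terms are the next thing to ask about, and the calculation has a 12.6 kcal/mol barrier at ωB97M-V/def2-TZVP//B3LYP-D3(BJ)/def2-SVP in the gas phase, in enthalpy, above the separated molecules.

The free energy of activation is the difference in Gibbs free energy between the transition state and the starting materials at a stated temperature and standard state, the quantity that enters a rate expression. For this saddle point the computed figure is a 27.5 kcal/mol barrier at ωB97M-V/def2-TZVP//B3LYP-D3(BJ)/def2-SVP in the gas phase, in free energy (harmonic, 1 atm), above the separated molecules. Does that figure still hold choices inside it? Two remain here, the low modes and the standard state. Another treatment of the low modes brings a 27.7 kcal/mol barrier at ωB97M-V/def2-TZVP//B3LYP-D3(BJ)/def2-SVP in the gas phase, in free energy (low modes after Grimme, 1 atm), above the separated molecules. What does the standard state do? The harmonic route has a 25.6 kcal/mol barrier at ωB97M-V/def2-TZVP//B3LYP-D3(BJ)/def2-SVP in the gas phase, in free energy (harmonic, 1 M), above the separated molecules. The route with the treated low modes has a 25.8 kcal/mol barrier at ωB97M-V/def2-TZVP//B3LYP-D3(BJ)/def2-SVP in the gas phase, in free energy (low modes after Grimme, 1 M), above the separated molecules.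

What happens when the structures stay and the method changes? With the saddle point and the minima on both sides kept as optimised at B3LYP-D3(BJ)/def2-SVP, the barrier in electronic energy above the separated molecules in the gas phase comes to 7.4 kcal/mol at B3LYP-D3(BJ)/def2-SVP, 9.7 kcal/mol at M06-2X/6-311+G(d,p), 5.5 kcal/mol at PBE0-D3(BJ)/def2-SVP, 10.3 kcal/mol at PBE0-D3(BJ)/def2-TZVP and 11.2 kcal/mol at ωB97M-V/def2-TZVP. Which way, and by how much, does each level stand from the one that built the geometries? Set against B3LYP-D3(BJ)/def2-SVP, M06-2X/6-311+G(d,p)//B3LYP-D3(BJ)/def2-SVP raises the barrier, counted from the separated molecules, by 2.3 kcal/mol; both barriers are in electronic energy in the gas phase. Next, set against B3LYP-D3(BJ)/def2-SVP, PBE0-D3(BJ)/def2-SVP//B3LYP-D3(BJ)/def2-SVP lowers the barrier, counted from the separated molecules, by 1.9 kcal/mol; both barriers are in electronic energy in the gas phase. Lastly, set against B3LYP-D3(BJ)/def2-SVP, PBE0-D3(BJ)/def2-TZVP//B3LYP-D3(BJ)/def2-SVP raises the barrier, counted from the separated molecules, by 2.9 kcal/mol; both barriers are in electronic energy in the gas phase.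

Where does the step lead once the saddle point is passed? The path ends with a reaction energy of -22.7 kcal/mol at B3LYP-D3(BJ)/def2-SVP in the gas phase, in electronic energy, between the minima at the two ends of the path. The same path has a reaction energy of -26.6 kcal/mol at ωB97M-V/def2-TZVP//B3LYP-D3(BJ)/def2-SVP in the gas phase, in electronic energy, between the minima at the two ends of the path.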